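Question: how does the reaction `Cl[C:5]#[N+:1][O-:2].c1ccc([C:3](c2ncco2)=[O:9])cc1>>Cl[C:5]1=[N:1][O:2][C@:3](c2ccccc2)(c2ncco2)[O:9]1` run from its reactant end to its product end, and how high is its barrier?

The ring in which the bonds change has five atoms: C5, N1, O2, C3 and O9. In the left-hand reactant, C5 carries the chlorine atom and is joined by a triple bond to N1. N1 bears the formal positive charge, and O2, bonded to N1, bears the formal negative charge. In the second reactant, C3 carries a phenyl ring and an oxazole ring and is joined by a double bond to O9. As drawn, from left to right, this step is a 1,3-dipolar cycloaddition of a nitrile oxide to a carbonyl group.

Two bonds form: C5-O9 and O2-C3. Read round the ring of the product: C5 is bonded to N1 and O9, N1 to O2, O2 to C3, and C3 to O9. O9-C3 drops to a single bond. C5-N1 is drawn as a double bond in the product, and O2-N1 is drawn as a single bond on both sides. C5 keeps its chlorine atom, C3 keeps both of its rings and now has four neighbours, and N1 and O2 carry no formal charge in the product as drawn. Three things remain open, and the drawn structures leave them unanswered: the height of the barrier, the place of the transition state and the energy of the whole step.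

Two conventions apply from here on. Unless something else is named, an energy here is an electronic energy at B3LYP-D3(BJ)/def2-SVP in the gas phase and a barrier is counted from the complex of the two partners. The bond orders are of Wiberg's kind, in the IAO basis and the charges are IAO charges.

Look at C5 and O9, and at O2 and C3: at 2% of the stretch of the path in which the bonds change, the electronic energy at B3LYP-D3(BJ)/def2-SVP in the gas phase is 7.4 kcal/mol above the complex of the two partners, with C5-O9 at 2.30 Å (bond order 0.06), O2-C3 at 2.58 Å (0.05). Where on the stretch in which C5-O9 and O2-C3 form does the transition state lie? 31% of the stretch of the path in which the bonds change lies before the transition state. The two forming bonds have made 27% of their change in bond order at the transition state, on average: by that measure (under 40% early, over 60% late) it is early; where it lies on the way, in per cent of the stretch, is another measure. Along the path the bonds change in one stage.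

How high is the barrier to forming C5-O9 and O2-C3? The calculation finds a barrier that comes to 14.0 kcal/mol in electronic energy above the complex of the two partners at B3LYP-D3(BJ)/def2-SVP in the gas phase. Beside it stands a barrier that comes to 15.8 kcal/mol in electronic energy above the complex of the two partners at ωB97M-V/def2-TZVP//B3LYP-D3(BJ)/def2-SVP in the gas phase.

Back at C5-O9 and O2-C3, at 52% of the stretch of the path in which the bonds change, the electronic energy at B3LYP-D3(BJ)/def2-SVP in the gas phase is 5.7 kcal/mol above the complex of the two partners, with C5-O9 at 1.58 Å (bond order 0.74), O2-C3 at 2.18 Å (0.37). From the point at 52% of that stretch the energy has 29.4 kcal/mol yet to fall to the minimum at the product end of the path. The step has a -23.7 kcal/mol reaction energy in electronic energy between the minima at the two ends of the path at B3LYP-D3(BJ)/def2-SVP in the gas phase. This step's reaction energy is better taken from ωB97M-V/def2-TZVP, which on the same geometries gives -36.8 kcal/mol.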